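Let me trace the ring of atoms in which the bonds change. I start from `C/[CH:9]=[CH:4]\[CH2:7][O:2]/[CH:1]=[CH:6]/OC(F)(F)F`. The chain runs C6, C1, O2, C7, C4, C9. That is six atoms in a row, open at the two ends. C6 and C9 are the ends.

What must happen to reach `C[C@@H:9]([CH:4]=[CH2:7])[C@H:6](OC(F)(F)F)[CH:1]=[O:2]`? C6-C9 forms. O2-C7 breaks. C1-O2 rises to a double bond, and an aldehyde results. C7-C4 rises to a double bond, and a vinyl group results. C6-C1 drops to a single bond. C4-C9 drops to a single bond. I commit to that: one bond forms, one bond breaks, four change their order.

Where do the substituents sit? C6 bears the trifluoromethoxy group. C9 bears the methyl group. Both carbons become stereocentres in the product.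

At the saddle point the reacting atoms form a ring of six atoms, and its shape is a chair. The geometries, saddle point and minima alike, were optimised at B3LYP-D3(BJ)/def2-SVP in the gas phase. Every other level is a single point on them.

Now my questions. How high is the barrier at the geometry's own level? What do the other levels give for it? Which way does each shift go, and by how much?

I need a convention before any number: energies are given in electronic energy at B3LYP-D3(BJ)/def2-SVP in the gas phase, unless something else is named, and a barrier is counted from the reactant at its lowest located minimum.

For the barriers, with the saddle point and the minima on both sides kept as optimised at B3LYP-D3(BJ)/def2-SVP, the barrier in electronic energy above the reactant at its lowest located minimum in the gas phase comes to 23.0 kcal/mol at B3LYP-D3(BJ)/def2-SVP, 28.1 kcal/mol at B3LYP/def2-SVP, 22.8 kcal/mol at B3LYP-D3(BJ)/def2-TZVP and 29.6 kcal/mol at ωB97M-V/def2-TZVP.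

Next the reaction energies. The geometry's own level yields a reaction energy in electronic energy between the separate, relaxed molecules of the two sides at B3LYP-D3(BJ)/def2-SVP in the gas phase that comes to -18.6 kcal/mol. Leaving the dispersion term out, I get a reaction energy in electronic energy between the separate, relaxed molecules of the two sides at B3LYP/def2-SVP//B3LYP-D3(BJ)/def2-SVP in the gas phase that comes to -15.4 kcal/mol. Then comes a reaction energy in electronic energy between the separate, relaxed molecules of the two sides at B3LYP-D3(BJ)/def2-TZVP//B3LYP-D3(BJ)/def2-SVP in the gas phase that comes to -17.8 kcal/mol. The remaining level has a reaction energy in electronic energy between the separate, relaxed molecules of the two sides at ωB97M-V/def2-TZVP//B3LYP-D3(BJ)/def2-SVP in the gas phase that comes to -20.5 kcal/mol.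

Now the shifts, in the same order. As for the dispersion term, at B3LYP-D3(BJ)/def2-SVP, in electronic energy, the D3(BJ) dispersion term lowers the barrier, counted from the reactant at its lowest located minimum, by 5.0 kcal/mol. On the basis set, going from B3LYP-D3(BJ)/def2-SVP to B3LYP-D3(BJ)/def2-TZVP//B3LYP-D3(BJ)/def2-SVP, in electronic energy in the gas phase, moves the barrier, counted from the reactant at its lowest located minimum, by 0.2 kcal/mol, which counts as about the same. And for the remaining level, going from B3LYP-D3(BJ)/def2-SVP to ωB97M-V/def2-TZVP//B3LYP-D3(BJ)/def2-SVP, in electronic energy in the gas phase, raises the barrier, counted from the reactant at its lowest located minimum, by 6.6 kcal/mol.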